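I start with what is drawn. One partner is propene, `[CH3:4][CH:8]=[CH2:2]`. Its methyl carbon C4 carries H4. C4 is joined to C8, and C8 is doubly bonded to the terminal methylene carbon C2. The other partner is `[H]/N=[C:6](/N)[NH:7]O`. Its carbon C6 carries three nitrogens: an imine nitrogen, an amino group, and N7. N7 in turn carries a hydroxyl group.

Now the products. I see `[H]/N=[C:6](/N)[CH2:2][CH:8]=[CH2:4]` and `O[NH2:7]`. I list the changes. C2-C6 forms. H4-N7 forms. N7-C6 breaks. C4-H4 breaks. In the drawn structures C4-C8 rises to a double bond and C8-C2 drops to a single bond. I count the reacting atoms: H4, C4, C8, C2, C6, N7. The reacting atoms form a ring of six at the transition state.

What would one expect from the structures alone? The forecaster reasoned that C6 is electrophilic because it sits between three nitrogens. It thought that N7 could leave readily, since the oxygen on it should pull electron density away. The forecaster therefore expected C2-C6 to change before N7-C6. It pictured one transition state and expected no intermediate, with all bonds changing in a single stage. The forecaster argued that the barrier should exceed that of an ordinary ene reaction, because a sigma bond would be consumed and the hydrogen shift would demand reorganisation. It assumed that the reaction would release only a little energy, so the transition state should be central.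

Now I walk the path. I fix my conventions: what follows is electronic energy at B3LYP-D3(BJ)/def2-SVP in the gas phase wherever nothing else is named, with each barrier counted from the complex of the two partners. Also, the charges are IAO charges and the bond orders are of Wiberg's kind, in the IAO basis.

I look at the start of the stretch and ask where the four bonds stand there. In the calculation, at 2% of the stretch of the path in which the bonds change the electronic energy at B3LYP-D3(BJ)/def2-SVP in the gas phase is 26.5 kcal/mol above the complex of the two partners, with C2-C6 at 2.49 Å (bond order 0.05), H4-N7 at 1.84 Å (0.06), N7-C6 at 1.43 Å (1.03), C4-H4 at 1.10 Å (0.86).

Which bonds move at the outset? I check the hydrogen. C4-H4 reaches half of its change at 18% of the stretch of the path in which the bonds change, and H4-N7 reaches half of its change at 19% of that stretch. Along the path C4-H4 and H4-N7 change together.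

Next question: where is the top? I find that the transition state lies at 28% of the stretch of the path in which the bonds change. At that top the computed path shows a 60.5 kcal/mol barrier in electronic energy above the complex of the two partners at B3LYP-D3(BJ)/def2-SVP in the gas phase. The same geometry gives a 67.6 kcal/mol barrier in electronic energy above the complex of the two partners at ωB97M-V/def2-TZVP//B3LYP-D3(BJ)/def2-SVP in the gas phase. On the height: the blind forecast of 44.0 kcal/mol for the barrier in electronic energy above the complex of the two partners at B3LYP-D3(BJ)/def2-SVP in the gas phase lies 16.5 kcal/mol under the calculated value.

How does the hydrogen compare with the heavy atoms at the saddle point? At the transition state, C4-H4 is further along than C2-C6. Likewise, at the transition state, N7-C6 is less advanced than H4-N7.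

Then the two bonds at C6. C2-C6 reaches half of its change at 43% of the stretch of the path in which the bonds change. For the leaving nitrogen, N7-C6 reaches half of its change at 64% of that stretch. As for their sequence, the blind forecast that C2-C6 would change before N7-C6 along the path holds: along the path C2-C6 changes before N7-C6.

I move toward the product end and look at C6 again, with its new carbon neighbour and its departing nitrogen. Here at 75% of the stretch of the path in which the bonds change the electronic energy at B3LYP-D3(BJ)/def2-SVP in the gas phase is 38.0 kcal/mol above the complex of the two partners, with C2-C6 at 1.66 Å (bond order 0.87), H4-N7 at 1.02 Å (0.87), N7-C6 at 1.84 Å (0.39), C4-H4 at 2.08 Å (0.03).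

Two matters remain. The blind forecast that the path would run in one stage holds: along the path the bonds change in one stage. Concerning the place of the saddle point, the forecast that the transition state would be central holds: judged by how far the bond changes have come, the transition state is central.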